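Which groups stand on the reacting atoms of `C/[N:6]=[CH:1]/[CH:8]=[CH:7]\[O:9][Si:4](C)(C)C1CC1>>C[N:6](/[CH:1]=[CH:8]\[CH:7]=[O:9])[Si:4](C)(C)C1CC1`? Si4 bears two methyl groups and a cyclopropyl group, and its remaining bond goes to O9. N6 bears a methyl group and is doubly bonded to C1, with that methyl group and C8 drawn trans across the double bond. O9 is singly bonded to C7.

The step drawn here, read from left to right, is a 1,5-shift of a silyl group from oxygen to nitrogen.

What is the molecule on the left? It is an open chain with an imine at one end and a silyl enol ether at the other. N6 and O9 are linked through C1, C8 and C7, and the double bond C8-C7 is drawn cis, with C1 and O9 on the same side.

What is the molecule on the right? It is an open chain again, now an enamine at N6 and an aldehyde at C7, with the silyl group on nitrogen. Its double bond C1-C8 is drawn cis, with N6 and C7 on the same side.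

Which bonds are new, and which are gone? On the product side N6-Si4 is the new bond, and O9-Si4 is gone. N6-C1 drops to a single bond, C8-C7 drops to a single bond, C1-C8 rises to a double bond and C7-O9 rises to a double bond.

In this class one molecule becomes another; a reaction energy here is the product side's energy less the reactant side's, taken between the reactant and the product, each at its lowest located minimum; geometries, harmonic frequencies and energies are all computed at B3LYP-D3(BJ)/def2-SVP in the gas phase. A correction of +1.1 kcal/mol leads from this step's reaction energy of 1.1 kcal/mol in electronic energy to 2.2 kcal/mol with zero-point energy. Zero-point energy is what vibrations hold even at absolute zero; as many molecules leave as entered, and what changes is how stiff the vibrations are. Leaving the class aside and counting all 14,077 computed steps in which one molecule becomes another, none larger than 26 non-hydrogen atoms, the corrections have their median at 0.0 kcal/mol; -0.9 kcal/mol to +1.8 kcal/mol holds four in five; for a step whose class is not counted, that gives: the electronic reaction energy as it stands, margin 1.8 kcal/mol. For the 66 steps counted in this class alone the correction has a median of +0.7 kcal/mol and spans +0.3 kcal/mol to +1.0 kcal/mol in four cases of five; the step told here stands over that range. On a further step of the class the estimate of the reaction energy with zero-point energy is its electronic reaction energy plus 0.7 kcal/mol, give or take 0.4 kcal/mol (how far that range reaches from its median); it is the correction's spread that the margin measures: how accurate the reaction energy is at this level is another matter. On this step the coarser rule adds nothing: 1.1 kcal/mol against 2.2 kcal/mol computed, 1.1 kcal/mol apart, inside the coarser rule's margin of 1.8 kcal/mol. Worked with the class's median, 1.1 kcal/mol plus 0.7 kcal/mol comes to 1.8 kcal/mol, 0.4 kcal/mol from the computed 2.2 kcal/mol, inside the class's margin of 0.4 kcal/mol; the nearer estimate is the class's; since the class's margin is the longer side of the class's range, a step beyond the end nearer the median can still lie inside that margin.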